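Reading `C[C:5]#[N+:2][CH2-:1].C[N:7](C)/[CH:8]=[CH:6]/C=O>>C[C:5]1=[N:2][CH2:1][C@@H:6](C=O)[C@@H:8]1[N:7](C)C`, the new bonds are C5-C8 and C1-C6, and C8-C6 drops to a single bond. As drawn, from left to right, this step is a 1,3-dipolar cycloaddition of a nitrile ylide to an alkene.

Notes on the ylide, the left-hand molecule: C5 carries a methyl group and is drawn with a triple bond to N2, which holds the formal positive charge. N2 is joined to C1, a methylene end with the formal negative charge. So the ylide offers a chain of three atoms, C5, N2 and C1, and the two ends of that chain are the carbons that take on new partners. The alkene is neutral, with its double bond between C8 and C6. C8 carries one hydrogen and, through N7, the dimethylamino group with its two methyl groups. C6 carries one hydrogen and the formyl group. The pairing, as the labels have it: C5 pairs with C8, the carbon with the amino nitrogen on it, and C1 pairs with C6, the carbon with the formyl group on it. No bond breaks outright, and every atom of both molecules ends up in the product.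

The product is a neutral five-membered ring with one nitrogen in it. Three of its ring atoms come from the ylide and two from the alkene, and the drawn triple bond is now a carbon-nitrogen double bond inside the ring. C5 keeps its methyl group, C1 is a ring methylene, and C8 and C6 each hold one hydrogen and their old group outside the ring, both drawn as stereocentres.

Gas phase, electronic energies, barriers from the separated molecules; the geometries come from B3LYP-D3(BJ)/def2-SVP. This step's barrier reads 5.4 kcal/mol at M06-2X/def2-TZVP and 4.9 kcal/mol at ωB97M-V/def2-TZVP, a move by -0.5 kcal/mol. In its class, 104 steps computed alike, the same change comes to -0.2 kcal/mol in the median and to between -0.5 kcal/mol and +0.1 kcal/mol in eight of ten: this step lies at the lower edge of that span. Between M06-2X/def2-TZVP and ωB97M-V/def2-TZVP the class's median move is small, -0.2 kcal/mol: on a next step of this class computed alike it is the allowance that counts: 0.3 kcal/mol around the barrier at M06-2X/def2-TZVP with the median added, as in eight of ten or more of these steps. For this step the sum is 5.2 kcal/mol and the barrier at ωB97M-V/def2-TZVP 4.9 kcal/mol: 0.3 kcal/mol apart, within the allowance; taken as it is, the barrier at M06-2X/def2-TZVP misses that at ωB97M-V/def2-TZVP by 0.5 kcal/mol; this step is one of the 104 steps counted.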